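The question is which bonds change in the step `C1[C@@H]2[CH2:6][C@@H:8]2[O:5]1>>C1[C@H]([CH3:6])[C-:8]=[O+:5]1` and what barrier belongs to it.

C8 carries H8 and O5 and is bonded to C6 and to an unlabelled ring methine carbon. C6 is a ring methylene group, bonded to C8 and to that same methine carbon. O5 links C8 to an unlabelled methylene carbon. What is called its class here: steps of two public data sets, computed anew, whose bonds form, break and change in order between the same elements and in the same pattern as this one's.

The reactant is a neutral bicycle of five ring atoms, with every carbon of its skeleton saturated and a formal charge on none of its atoms. C6, C8 and the methine carbon make up a three-membered carbocycle. C8, O5, the unlabelled methylene carbon and the methine carbon make up a four-membered ring with oxygen as its one heteroatom. The two rings share the bond between C8 and the methine carbon.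

In the step, C6-C8 breaks, and the three-membered ring opens. The C8-H8 bond breaks and the C6-H8 bond forms, so H8 ends on C6. O5-C8 rises to a double bond. The four-membered ring remains in the product, and the methine carbon now bears a methyl group, made up of C6 with its two hydrogens and the former H8. C8 is now a two-connected ring carbon with a formal negative charge, bonded to O5 and the methine carbon. O5 bears a formal positive charge.

Electronic energies in the gas phase, barriers from the minimum at the reactant end of the path; both levels on geometries from B3LYP-D3(BJ)/def2-SVP. The barrier of this step: 56.9 kcal/mol at M06-2X/def2-TZVP; 54.7 kcal/mol at ωB97M-V/def2-TZVP; the move, -2.2 kcal/mol. Eight of ten of the 223 steps of its class computed alike show a move between -2.2 kcal/mol and -0.2 kcal/mol, with a median of -0.8 kcal/mol: this step lies at the lower edge of that span. A next step of this class computed alike: its barrier at M06-2X/def2-TZVP plus the class's median, give or take 1.4 kcal/mol, is what to expect at ωB97M-V/def2-TZVP: it held in eight of ten or more of these steps. On this step itself 56.9 kcal/mol with the median added gives 56.1 kcal/mol, 1.4 kcal/mol from the 54.7 kcal/mol at ωB97M-V/def2-TZVP: within that allowance; without the median added the miss is 2.2 kcal/mol; this step is one of the 223 steps counted.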